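What happens to the barrier of this ring closure when the fluorine beside an aldehyde is replaced by a 2-furyl ring?

Let us begin with the drawings and take it slowly. The 2-furyl member is `C/[CH:9]=[CH:8]/[CH:1]=[CH:3]/Cl.c1coc(C[CH:5]=[O:7])c1>>C[C@@H:9]1[CH:8]=[CH:1][C@H:3](Cl)[C@H:5](Cc2ccco2)[O:7]1`. The diene `C/[CH:9]=[CH:8]/[CH:1]=[CH:3]/Cl` appears in both members: C3 carries the chlorine and C9 carries the methyl group. The aldehyde is `[O:7]=[CH:5]Cc1ccco1` in the 2-furyl member and `[O:7]=[CH:5]CF` in the fluoro member. In each aldehyde the carbonyl carbon C5 is bonded to a methylene group, and that methylene carries the one change. The change sits on the carbon next to C5; that carbon gains no bond. Two bonds form, C3-C5 and C9-O7, and a ring of six atoms closes. C5-O7, C1-C3 and C8-C9 each drop to a single bond, while C1-C8 rises to a double bond.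

From the structures alone, what would one look for? The forecaster reasoned that the fluorine would pull density away from C5 and make that carbon more electrophilic. It reasoned that the diene should act as a donor toward the aldehyde. A more electrophilic aldehyde should then react more easily with it. The furan ring was thought to be a much weaker inductive acceptor. The forecaster pictured some attraction between that ring and the diene, but it judged that this attraction would only partly compensate. The forecaster expected the fluoro member to have the lower barrier, and it guessed the size of the gap as well.

Unless something else is named, an energy here is an electronic energy at ωB97M-V/def2-TZVP on geometries from B3LYP-D3(BJ)/def2-SVP in the gas phase and a barrier is counted from the separated molecules. On the order of the two members, the blind forecast that the fluoro member would have the lower barrier does not hold: the barrier in electronic energy above the separated molecules at ωB97M-V/def2-TZVP//B3LYP-D3(BJ)/def2-SVP in the gas phase for the fluoro member, 21.5 kcal/mol, is higher than that for the 2-furyl member, 19.6 kcal/mol. The blind forecast of 1.5 kcal/mol for the gap by which the fluoro member would lie below the other, both barriers taken in electronic energy above the separated molecules at ωB97M-V/def2-TZVP//B3LYP-D3(BJ)/def2-SVP in the gas phase, came out 3.4 kcal/mol too large.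

So what does the change do to the barrier? The barrier in electronic energy above the separated molecules at ωB97M-V/def2-TZVP//B3LYP-D3(BJ)/def2-SVP in the gas phase of the 2-furyl member lies 1.9 kcal/mol below that of the fluoro member.

Now look at each member's transition state. Take C3-C5, at the carbon beside the change, and then C9-O7, at the oxygen of the same carbonyl. The charges are IAO charges and the bond orders are of Wiberg's kind, in the IAO basis, at B3LYP-D3(BJ)/def2-SVP. The two members are about the same in the C3-C5 distance, the C9-O7 distance, the charge on C3, the charge on C9 and the charge on O7, all at the transition state. As for the position along the path, the transition state is central in both members. At C5, the fluoro member shows a charge of 0.15 e on C5 at the transition state of the fluoro member, and the 2-furyl member shows a charge of 0.17 e on C5 at the transition state of the 2-furyl member.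

Where does the step end? The ring product is `C[C@@H]1C=C[C@H](Cl)[C@H](Cc2ccco2)O1` in the 2-furyl member and `C[C@H]1C=C[C@@H](Cl)[C@@H](CF)O1` in the fluoro member. For these two products, the reaction energy in electronic energy between the separate, relaxed molecules of the two sides at ωB97M-V/def2-TZVP//B3LYP-D3(BJ)/def2-SVP in the gas phase for the fluoro member, -30.9 kcal/mol, and that for the 2-furyl member, -31.5 kcal/mol, are about the same.

The final comparison returns to the two barriers: the barrier in electronic energy above the separated molecules at B3LYP-D3(BJ)/def2-SVP in the gas phase for the 2-furyl member, 13.8 kcal/mol, is lower than that for the fluoro member, 15.9 kcal/mol.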